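The first look falls on a small ring that opens: `CC(=O)c1ccc([C:7]2=[CH:9][C:2](=O)[C@@H:4]2C)cc1>>CC(=O)c1ccc(/[C:7]([CH:9]=[C:2]=O)=[CH:4]\C)cc1`. The forecaster thought first of that four-membered ring and of what its opening should release. As drawn, from left to right, this step is an electrocyclic ring opening of a cyclobutenone to a vinylketene.

The drawing can be read atom by atom. The ring holds C2, C4, C7 and C9. C2 is the carbonyl carbon, C4 carries the methyl group and a hydrogen, C7 carries the aryl ring with its para acetyl group, and C9 carries one hydrogen. C7 and C9 share the ring double bond. Across the arrow, C2-C4 breaks, C2-C9 rises to a double bond, C7-C4 rises to a double bond and C9-C7 drops to a single bond. On the right of the arrow, C4 still carries the methyl group and C7 still carries the aryl ring. The aryl ring and its acetyl group keep their bonds on both sides of the drawing.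

The forecaster reasoned that the opening of the ring should release energy, and that the ketene should cost energy in turn. It expected the step to end roughly level or mildly uphill. The forecaster judged that the transition state would therefore sit near the middle of the path. It reasoned that the oxygen lone pair and the ring double bond would both feed the developing ketene. The forecaster expected the aryl group on C7 to ease the opening through extended conjugation. It pictured C2-C4 at the transition state as stretched past a normal single bond yet short of separation. The forecaster concluded with three commitments: a barrier, a length for C2-C4 and a central transition state.

The first item from the calculation is the length of the bond that breaks. The optimised structures have C2-C4 at 1.57 Å at the reactant end of the path and C2-C4 at 2.09 Å at the transition state. The forecast of 2.12 Å for C2-C4 came out 0.03 Å too long, which counts as a hit.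

The path runs in one stage. The bond orders are of Wiberg's kind, in the IAO basis and the charges are IAO charges, at B3LYP-D3(BJ)/def2-SVP. The two carbons of the breaking bond are the place to begin. Their charges start from C2 with a charge of 0.37 e at the reactant end of the path and C4 with a charge of -0.15 e. Next come C2 with a charge of 0.39 e at the transition state and C4 with a charge of -0.20 e.

How far the opening has gone at the top of the path is the next question. The calculation counts a bond order of 0.43 for C2-C4, and C2-C4 has made 56% of its change in bond order. Beside it stand a bond order of 1.35 for C2-C9, a bond order of 1.29 for C7-C4 and a bond order of 1.34 for C9-C7. The blind forecast that the transition state would be central holds: the transition state is central.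

The energies remain. Barriers are counted from the minimum at the reactant end of the path; unless something else is named they are given in electronic energy, in the gas phase, at ωB97M-V/def2-TZVP//B3LYP-D3(BJ)/def2-SVP. For the two ends of the opening, the calculation gives a reaction energy of 2.6 kcal/mol in electronic energy between the minima at the two ends of the path at ωB97M-V/def2-TZVP//B3LYP-D3(BJ)/def2-SVP in the gas phase. Continuum media enter next. Going from the gas phase to the SMD (solvation model based on density) continuum model of toluene at B3LYP-D3(BJ)/def2-SVP, in electronic energy, raises the barrier, counted from the reactant at its lowest located minimum, by 1.4 kcal/mol. Likewise, going from the gas phase to the SMD (solvation model based on density) continuum model of acetonitrile at B3LYP-D3(BJ)/def2-SVP, in electronic energy, raises the barrier, counted from the reactant at its lowest located minimum, by 2.4 kcal/mol.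

The height of the barrier itself comes last. Keeping the structures of the saddle point and of the minima on both sides as B3LYP-D3(BJ)/def2-SVP gave them, the barrier in electronic energy above the minimum at the reactant end of the path in the gas phase is 25.1 kcal/mol at B3LYP-D3(BJ)/def2-SVP, 25.3 kcal/mol at B3LYP-D3(BJ)/6-31G(d), 28.4 kcal/mol at M06-2X/6-31G(d), 29.8 kcal/mol at ωB97X-D/def2-SVP and 27.9 kcal/mol at ωB97M-V/def2-TZVP. The blind forecast of 27.0 kcal/mol for the barrier in electronic energy above the minimum at the reactant end of the path at ωB97M-V/def2-TZVP//B3LYP-D3(BJ)/def2-SVP in the gas phase came out 0.9 kcal/mol too low, which counts as a hit.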